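Bonds to make and break, read off this drawing: `C[C:7](Cl)=[C:1]=O.CC(Cl)=[C:4]=[O:5]>>C/C(Cl)=[C:4]1/[C@@:7](C)(Cl)[C:1](=O)[O:5]1`. As drawn, from left to right, this step is a [2+2] cycloaddition of two ketenes to a 4-alkylidene beta-lactone (the diketene type). C7-C4 forms and C1-O5 forms: these are the two new bonds on the product side. C7-C1 drops to a single bond and C4-O5 drops to a single bond, each drawn double on the reactant side. On the left stand two copies of one molecule, `CC(Cl)=C=O`, a ketene whose end carbon bears a methyl group and a chlorine, and the two copies differ by their labels alone. In the first copy, `C[C:7](Cl)=[C:1]=O`, the reacting double bond is C7-C1, with the methyl group and the chlorine on C7 and the ketene oxygen on C1. In the second copy, `CC(Cl)=[C:4]=[O:5]`, the reacting double bond is C4-O5, the carbon-oxygen bond of the ketene, and C4 is the central ketene carbon. On the right stands one molecule, `C/C(Cl)=[C:4]1\[O:5][C:1](=O)[C@:7]1(C)Cl`, with a four-membered ring of three carbons and one oxygen. C7 now carries its methyl group and chlorine as a stereocentre, drawn with one configuration. C4 bears an exocyclic double bond, drawn with one defined geometry, and the far carbon of that double bond holds the second methyl group and the second chlorine. The two reaction energies told here are taken between the separate, relaxed molecules of the two sides, as the product side's energy less the reactant side's; throughout this class two molecules become one; everything here is at B3LYP-D3(BJ)/def2-SVP in the gas phase, the geometries and harmonic frequencies too. For this step the calculation gives a reaction energy of -42.3 kcal/mol in electronic energy and of -38.9 kcal/mol with zero-point energy: its correction is +3.4 kcal/mol. The correction is a change in zero-point energy, the energy that every vibration keeps even at absolute zero: where two molecules join, part of their translation and rotation turns into new vibrations, which add to the product side's zero-point energy. Taking every class together, over 22,029 computed steps in which two molecules become one, none larger than 28 non-hydrogen atoms, the middle one of the corrections is +4.5 kcal/mol; four in five stay between +3.4 kcal/mol and +5.6 kcal/mol; so a step of no known class is estimated by its electronic reaction energy plus 4.5 kcal/mol, with 1.1 kcal/mol as the margin. That margin comes from the classes counted, most of them cycloadditions, and holds less often outside them. Among 134 counted steps of this class the median correction is +4.1 kcal/mol; +3.8 kcal/mol to +4.7 kcal/mol holds four in five; the step told here stands under that range. For a further step of the class: add 4.1 kcal/mol to its electronic reaction energy to obtain the one with zero-point energy; margin 0.6 kcal/mol, as far as that range reaches from the median; the two margins come from how far the corrections scatter; the error of the level itself is in neither. On this step the coarser rule gives -37.8 kcal/mol against -38.9 kcal/mol computed: 1.1 kcal/mol apart, inside the coarser rule's margin of 1.1 kcal/mol. The class's rule, worked likewise: -42.3 kcal/mol plus 4.1 kcal/mol gives -38.2 kcal/mol, 0.7 kcal/mol from the computed -38.9 kcal/mol, outside the class's margin of 0.6 kcal/mol; the nearer estimate is the class's.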